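Bonds to make and break, read off `CC(C)(C)/[N:1]=[CH:7]/[CH:5]=[CH:2]\[O:3][C:9](C)=O>>CC(C)(C)[N:1]([C:9](C)=O)/[CH:7]=[CH:5]\[CH:2]=[O:3]`: N1-C9 forms and O3-C9 breaks. As drawn, from left to right, this step is a 1,5-shift of an acyl group from oxygen to nitrogen. The reactant is an open chain running from O3 through C2, C5 and C7 to N1. C2 and C5 share a double bond, and so do C7 and N1. C2, C5 and C7 each bear one hydrogen. O3 is an ester oxygen: it carries the acetyl group, whose carbonyl carbon is C9, and C9 bears a methyl group and a carbonyl oxygen besides. N1 carries a tert-butyl group. The product is an amide with an aldehyde at the far end of the chain. N1 holds three substituents there: the tert-butyl group, the acetyl group through C9, and C7. O3 is the aldehyde oxygen on C2. Along the chain, C7-C5 rises to a double bond and C2-O3 rises to a double bond. N1-C7 drops to a single bond and C5-C2 drops to a single bond. Barriers are heights above the reactant at its lowest located minimum; the level is B3LYP-D3(BJ)/def2-SVP throughout, and the kind of energy is electronic; nothing was optimised in a solvent model: the gas-phase geometries are kept, and the energy in such a model is computed on them as they are. This step has a barrier of 13.7 kcal/mol in the gas phase and one of 12.1 kcal/mol in a conductor-like polarizable continuum model of acetonitrile: the change of medium shifts the barrier by -1.6 kcal/mol. With 155 steps of this class counted, the median shift of the barrier is -1.8 kcal/mol; eight of ten lie between -2.9 kcal/mol and -0.5 kcal/mol; this step is one of the counted; it lies within that span. When a further step of the class is taken up, the estimate of the barrier in the conductor-like model of acetonitrile is the value in the gas phase less 1.8 kcal/mol, in most cases within 1.3 kcal/mol, the farthest that the span runs from its median; the margin is on the shift alone, not on how true the continuum model is; at 1.3 kcal/mol the margin is over half of the median's 1.8 kcal/mol: the rule says which way the barrier shifts rather than how far. For the step at hand, 13.7 kcal/mol less 1.8 kcal/mol gives 11.9 kcal/mol, while the conductor-like model of acetonitrile gives 12.1 kcal/mol; the two lie 0.2 kcal/mol apart, inside the margin; had nothing been taken off, 1.6 kcal/mol would lie between the two.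

How often such an estimate holds was counted on some computed cases of the class; for further cases it may hold less often.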